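`COC(=O)[C:3]#[N+:6][N-:1]C.N#C[C:8](C#N)=[CH2:2]`

Two bonds have to be made in this reaction: C3-C8, between the carbon that bears the ester group and the carbon that bears two cyano groups, and N1-C2, between the methylated nitrogen and a methylene carbon. Neither existing link between the reacting atoms is cut outright as drawn: C3-N6 drops from a triple to a double bond, and C8-C2 drops to a single bond. At the transition state the reacting atoms form a ring of five atoms.

One reactant is `COC(=O)[C:3]#[N+:6][N-:1]C`, an open chain whose reacting part runs C3, N6, N1. C3 carries a methyl ester group, attached through the carbonyl carbon, and has a triple bond to N6. N6 bears the formal positive charge and has a single bond to N1. N1 bears the formal negative charge and carries a methyl group. The molecule is neutral overall, and its two formal charges stand on neighbouring nitrogen atoms.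

The other reactant is `N#C[C:8](C#N)=[CH2:2]`, which has a carbon-carbon double bond between C8 and C2. C2 is an unsubstituted methylene end with two hydrogens. C8 carries two cyano groups, each attached through its carbon, and has no hydrogen.

The product is `COC(=O)[C:3]1=[N:6][N:1](C)[CH2:2][C:8]1(C#N)C#N`, a neutral five-membered ring that runs C3, N6, N1, C2, C8 and back to C3. C3 keeps the methyl ester group and is double-bonded to N6. N1 keeps its methyl group and has three single bonds, to N6, to C2 and to the methyl carbon. C2 is the ring methylene, between N1 and C8. C8 keeps both cyano groups and is a quaternary ring carbon, bonded to C3 and C2. The ester group and the two cyano groups thus stand on adjacent ring carbons.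

33 reactions that we have computed ourselves make up a card of this reaction's class: each, as drawn, a 1,3-dipolar cycloaddition of a nitrile imine to an alkene, each with a path that joins its two ends; all of them are computed here along the path that bonds the substituted carbon of the alkene to the carbon end of the dipole, and pair a nitrile imine with a 1,1-disubstituted alkene, allene, a doubly activated cyclic alkene or a doubly activated open-chain alkene. Energies are electronic energies at ωB97M-V/def2-TZVP//B3LYP-D3(BJ)/def2-SVP in the gas phase; a barrier counts from the separated molecules. From 3.4 kcal/mol to 11.7 kcal/mol run the middle eight tenths of the card's barriers; the median of all is 7.8 kcal/mol. With each member left out in turn, the median of the others misses its barrier by 3.2 kcal/mol on the mean and comes within two kcal/mol for 39% of them. For this reaction the estimate, the median of the other members, is 8.0 kcal/mol. Computed for this reaction itself, the barrier is 1.2 kcal/mol. Among the card's barriers this one lies under the lower end of the span that holds eight of ten. The estimate came out 6.8 kcal/mol too high, a miss larger than the card's mean error of 3.2 kcal/mol. At the saddle point, C3-C8: between 2.29 Å and 2.45 Å in eight of ten of the card's reactions, 2.34 Å by the card's estimate, 2.52 Å in the calculation; N1-C2: between 2.18 Å and 2.43 Å in eight of ten of the card's reactions, 2.36 Å by the card's estimate, 2.14 Å in the calculation. As judged by how far its bonds have changed, the saddle point is early.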